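`COC(=O)[N-:6]/[N+:3](C)=[N:8]/C.[CH2:4]=[CH2:5]`

Two new bonds have to be made here, N8-C4 and N6-C5, and they tie the two ends of ethylene to the two ends of a chain of three nitrogens. N8-N3 drops to a single bond, and C4-C5 drops to a single bond. On the drawing, nothing breaks outright.

Look at what goes in. The nitrogen compound is `C/[N:8]=[N+:3](\C)[N-:6]C(=O)OC`: N6 carries the ester group and the negative charge, N3 carries a methyl group and the positive charge, and N8 carries a methyl group. Its partner is ethylene, `[CH2:4]=[CH2:5]`. What comes out is `COC(=O)[N:6]1[CH2:5][CH2:4][N:8](C)[N:3]1C`, a neutral ring of five atoms in which N3 is bonded to N6 and N8, N6 to C5, and N8 to C4.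

At the saddle point the reacting atoms form a ring of five atoms. That saddle point and the minima on both sides were optimised at B3LYP-D3(BJ)/def2-SVP. Single points at B3LYP-D3(BJ)/6-31G(d) and then at M06-2X/6-311+G(d,p) were taken on those geometries. Anyone planning this reaction has plain questions. How high is the barrier where the geometries were found? What does each single point give for this one saddle point? How far apart do the numbers stand?

Energies are given in electronic energy at B3LYP-D3(BJ)/def2-SVP in the gas phase, unless something else is named, and a barrier is counted from the separated molecules. Reaching the saddle point means a 4.6 kcal/mol barrier in electronic energy above the separated molecules at B3LYP-D3(BJ)/def2-SVP in the gas phase. The first single point gives a 3.9 kcal/mol barrier in electronic energy above the separated molecules at B3LYP-D3(BJ)/6-31G(d)//B3LYP-D3(BJ)/def2-SVP in the gas phase. The second single point, with its other functional and other basis set, yields a 7.7 kcal/mol barrier in electronic energy above the separated molecules at M06-2X/6-311+G(d,p)//B3LYP-D3(BJ)/def2-SVP in the gas phase.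

Now the whole step, from the two starting molecules to the ring. Closing the ring comes to a -47.7 kcal/mol reaction energy in electronic energy between the separate, relaxed molecules of the two sides at B3LYP-D3(BJ)/def2-SVP in the gas phase. The first single point has a -47.7 kcal/mol reaction energy in electronic energy between the separate, relaxed molecules of the two sides at B3LYP-D3(BJ)/6-31G(d)//B3LYP-D3(BJ)/def2-SVP in the gas phase. The second has a -52.2 kcal/mol reaction energy in electronic energy between the separate, relaxed molecules of the two sides at M06-2X/6-311+G(d,p)//B3LYP-D3(BJ)/def2-SVP in the gas phase.

Back to the barrier, taking the single points in the same order. Set against B3LYP-D3(BJ)/def2-SVP, B3LYP-D3(BJ)/6-31G(d)//B3LYP-D3(BJ)/def2-SVP moves the barrier, counted from the separated molecules, by 0.7 kcal/mol, which counts as about the same, both in electronic energy in the gas phase. For the second single point, set against B3LYP-D3(BJ)/def2-SVP, M06-2X/6-311+G(d,p)//B3LYP-D3(BJ)/def2-SVP raises the barrier, counted from the separated molecules, by 3.1 kcal/mol, both in electronic energy in the gas phase. Outside that comparison, ωB97M-V/def2-TZVP, which benchmarks usually find more accurate, gives this step a barrier of 10.5 kcal/mol and a reaction energy of -49.5 kcal/mol on the same geometries.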